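`O[C:4](O)=[O:6].N[CH:3]=[O:8]`

Four atoms, C3, O6, C4 and O8, make up the ring of the reacting atoms at the saddle point of this step, in which the carbon-oxygen double bond of `NC=O` adds across the carbon-oxygen double bond of `O=C(O)O`. In `O[C:4](O)=[O:6]`, C4 carries O6 by a double bond and two hydroxyl groups by single bonds. In `N[CH:3]=[O:8]`, C3 carries O8 by a double bond, an amino group and one hydrogen. Two bonds form, C4-O8 and O6-C3. C4-O6 drops to a single bond, and C3-O8 drops to a single bond. The product `N[CH:3]1[O:6][C:4](O)(O)[O:8]1` is a four-membered ring of C3, O6, C4 and O8, with the amino group on C3 and both hydroxyl groups on C4. The saddle point and the minima on both sides were optimised at B3LYP-D3(BJ)/def2-SVP in gas phase, and every other level here is a single point on those geometries. How high does this saddle point stand above the two separated molecules, and how far does that number differ from one level to the next? Energies are given in electronic energy at B3LYP-D3(BJ)/def2-SVP in the gas phase, unless something else is named, and a barrier is counted from the separated molecules. Within one functional and one basis set, what does the dispersion term do to the barrier? At B3LYP-D3(BJ)/def2-SVP, in electronic energy, the D3(BJ) dispersion term lowers the barrier, counted from the separated molecules, by 3.1 kcal/mol. Two further levels bring another functional and another basis set on the same geometries. For the first of these, set against B3LYP-D3(BJ)/def2-SVP, M06-2X/def2-TZVP//B3LYP-D3(BJ)/def2-SVP moves the barrier, counted from the separated molecules, by 0.4 kcal/mol, which counts as about the same, both in electronic energy in the gas phase. For the second, set against B3LYP-D3(BJ)/def2-SVP, ωB97M-V/def2-TZVP//B3LYP-D3(BJ)/def2-SVP moves the barrier, counted from the separated molecules, by 0.9 kcal/mol, which counts as about the same, both in electronic energy in the gas phase. What, then, are the barriers themselves, level by level, starting from the level of the geometry? For this saddle point, the barrier in electronic energy above the separated molecules in the gas phase, always with the saddle point and the minima on both sides as optimised at B3LYP-D3(BJ)/def2-SVP, comes to 41.5 kcal/mol at B3LYP-D3(BJ)/def2-SVP, 44.6 kcal/mol at B3LYP/def2-SVP, 41.1 kcal/mol at M06-2X/def2-TZVP and 40.6 kcal/mol at ωB97M-V/def2-TZVP.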